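Which bonds have to change in `C[C:9](C)=[N+:7](C1CCCC1)[BH3-:1]>>C[CH:9](C)[N:7](C1CCCC1)[BH2:1]`? H1-C9 has to form and B1-H1 has to break. On the left H1 is bonded to B1, while C9 carries two methyl groups and a double bond to N7, and N7 also holds B1 and a cyclopentyl ring. On the right the former H1 stands on C9, and C9-N7 drops to a single bond. The step drawn here, read from left to right, is a hydride shift from boron to carbon in the Lewis adduct of a borane and an imine. The step starts from the Lewis adduct of the borane and the imine, and the B-N bond stays; the saddle point and the path are computed here for that adduct alone, in the gas phase.

What has to be known? How high is the saddle point, where does the product lie against the reactant, and how far do these numbers differ from level to level? The saddle point and the minima on both sides were optimised at B3LYP-D3(BJ)/def2-SVP, and every other level here is a single point on those geometries. The setting, unless another is named: electronic energy, B3LYP-D3(BJ)/def2-SVP, the gas phase, with a barrier measured from the reactant at its lowest located minimum.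

Start with the height. The calculation gives a barrier of 26.9 kcal/mol above the reactant at its lowest located minimum, in electronic energy at B3LYP-D3(BJ)/def2-SVP in the gas phase. For the two ends of the step there is a reaction energy that comes to -22.6 kcal/mol between the reactant and the product, each at its lowest located minimum, in electronic energy at B3LYP-D3(BJ)/def2-SVP in the gas phase.

What becomes of these two numbers when only the basis set changes? On the same geometries the result is a barrier of 26.7 kcal/mol above the reactant at its lowest located minimum, in electronic energy at B3LYP-D3(BJ)/def2-TZVP//B3LYP-D3(BJ)/def2-SVP in the gas phase. Beside it stands a reaction energy that comes to -21.2 kcal/mol between the reactant and the product, each at its lowest located minimum, in electronic energy at B3LYP-D3(BJ)/def2-TZVP//B3LYP-D3(BJ)/def2-SVP in the gas phase. Going from B3LYP-D3(BJ)/def2-SVP to B3LYP-D3(BJ)/def2-TZVP//B3LYP-D3(BJ)/def2-SVP, in electronic energy in the gas phase, moves the barrier, counted from the reactant at its lowest located minimum, by 0.2 kcal/mol: the two values count as about the same.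

What does B3LYP/6-31G(d) make of the same saddle point? Here the computed value is a barrier of 27.3 kcal/mol above the reactant at its lowest located minimum, in electronic energy at B3LYP/6-31G(d)//B3LYP-D3(BJ)/def2-SVP in the gas phase. The two ends are separated by a reaction energy that comes to -22.0 kcal/mol between the reactant and the product, each at its lowest located minimum, in electronic energy at B3LYP/6-31G(d)//B3LYP-D3(BJ)/def2-SVP in the gas phase. Going from B3LYP-D3(BJ)/def2-SVP to B3LYP/6-31G(d)//B3LYP-D3(BJ)/def2-SVP, in electronic energy in the gas phase, moves the barrier, counted from the reactant at its lowest located minimum, by 0.4 kcal/mol: the two values count as about the same.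

Keep that basis set and change the functional: what then? The saddle point now shows a barrier of 25.9 kcal/mol above the reactant at its lowest located minimum, in electronic energy at M06-2X/6-31G(d)//B3LYP-D3(BJ)/def2-SVP in the gas phase. Next to that comes a reaction energy that comes to -23.4 kcal/mol between the reactant and the product, each at its lowest located minimum, in electronic energy at M06-2X/6-31G(d)//B3LYP-D3(BJ)/def2-SVP in the gas phase. Going from B3LYP-D3(BJ)/def2-SVP to M06-2X/6-31G(d)//B3LYP-D3(BJ)/def2-SVP, in electronic energy in the gas phase, moves the barrier, counted from the reactant at its lowest located minimum, by 1.0 kcal/mol: the two values count as about the same.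

Two levels remain, and each has to be checked on its own. What does ωB97X-D/6-311+G(d,p) give? The answer is a barrier of 25.7 kcal/mol above the reactant at its lowest located minimum, in electronic energy at ωB97X-D/6-311+G(d,p)//B3LYP-D3(BJ)/def2-SVP in the gas phase. With it goes a reaction energy that comes to -23.9 kcal/mol between the reactant and the product, each at its lowest located minimum, in electronic energy at ωB97X-D/6-311+G(d,p)//B3LYP-D3(BJ)/def2-SVP in the gas phase. Going from B3LYP-D3(BJ)/def2-SVP to ωB97X-D/6-311+G(d,p)//B3LYP-D3(BJ)/def2-SVP, in electronic energy in the gas phase, lowers the barrier, counted from the reactant at its lowest located minimum, by 1.2 kcal/mol.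

And ωB97M-V/def2-TZVP, the last one to ask? On those geometries the answer is a barrier of 25.1 kcal/mol above the reactant at its lowest located minimum, in electronic energy at ωB97M-V/def2-TZVP//B3LYP-D3(BJ)/def2-SVP in the gas phase. For the ends there is a reaction energy that comes to -22.5 kcal/mol between the reactant and the product, each at its lowest located minimum, in electronic energy at ωB97M-V/def2-TZVP//B3LYP-D3(BJ)/def2-SVP in the gas phase. Going from B3LYP-D3(BJ)/def2-SVP to ωB97M-V/def2-TZVP//B3LYP-D3(BJ)/def2-SVP, in electronic energy in the gas phase, lowers the barrier, counted from the reactant at its lowest located minimum, by 1.8 kcal/mol.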